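Exam question: how do the four cycloaddition paths open to an ester-bearing diene and an aldehyde compare in barrier and in their transition states?

The diene `COC(=O)[C:5]1=[CH:4][CH:8]=[CH:6]C1` has a ring of five atoms and carries the ester group on its terminus C5. Its other terminus, C6, bears a hydrogen, and the ring methylene joins C6 to C5. The aldehyde `FC[CH:1]=[O:2]` has the fluoromethyl group on C1, and C1 is double-bonded to O2.

The fork lies in which terminus meets which end of the aldehyde. The ortho pairing is `COC(=O)[C:5]1=[CH:4][CH:8]=[CH:6]C1.FC[CH:1]=[O:2]>>COC(=O)[C@@:5]12C[C@@H:6]([CH:8]=[CH:4]1)[O:2][C@H:1]2CF`, in which C5-C1 forms and C6-O2 forms. The meta pairing is `COC(=O)[C:5]1=[CH:4][CH:8]=[CH:6]C1.FC[CH:1]=[O:2]>>COC(=O)[C@@:5]12C[C@@H:6]([CH:8]=[CH:4]1)[C@@H:1](CF)[O:2]2`, in which C6-C1 forms and C5-O2 forms. In both pairings C1-O2 drops to a single bond, C5-C4 and C8-C6 drop to single bonds, and C4-C8 rises to a double bond. Each pairing goes by two names, endo and exo, which gives four bridged products: `COC(=O)[C@]12C=C[C@H](C1)O[C@H]2CF` for endo ortho, `COC(=O)[C@]12C=C[C@H](C1)O[C@@H]2CF` for exo ortho, `COC(=O)[C@]12C=C[C@H](C1)[C@@H](CF)O2` for endo meta and `COC(=O)[C@@]12C=C[C@@H](C1)[C@@H](CF)O2` for exo meta.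

What would one expect from these structures alone? The forecaster reasoned that the ester group would shrink the frontier coefficient at C5 and leave C6 as the richest terminus, but it was mistaken: as a pi acceptor, the ester makes C6 the electron-poor, electrophilic end of the diene. It reasoned that C1 would be the electrophilic end of the aldehyde, and it expected the strongest developing bond to be C6-C1. The meta paths should also avoid a bond from the ester-bearing C5 to the fluoromethyl-bearing C1. The forecaster expected that both meta barriers would lie below both ortho barriers. The forecaster expected that endo would stay below exo in each pairing, and it reasoned that the polar fluoromethyl group would gain a little attraction over the pi system. The barriers should then rise from endo meta through exo meta and endo ortho to exo ortho.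

Here the level is ωB97M-V/def2-TZVP//B3LYP-D3(BJ)/def2-SVP in the gas phase, energies are told in electronic energy and a barrier is measured from the separated molecules, save where something else is named. The blind forecast that the barriers would rise in the order the endo meta path, the exo meta path, the endo ortho path and the exo ortho path does not hold: in rising order of the barrier in electronic energy above the separated molecules at ωB97M-V/def2-TZVP//B3LYP-D3(BJ)/def2-SVP in the gas phase: the endo ortho path, 17.2 kcal/mol, and the exo ortho path, 18.0 kcal/mol, about the same; the endo meta path, 19.2 kcal/mol; the exo meta path, 20.6 kcal/mol.

Take the ortho pairing next: the barrier in electronic energy above the separated molecules at ωB97M-V/def2-TZVP//B3LYP-D3(BJ)/def2-SVP in the gas phase of the exo ortho path and that of the endo ortho path lie 0.8 kcal/mol apart, which counts as about the same. The endo ortho path and the exo ortho path lie too close to name a winner. Between the two endo paths, the barrier in electronic energy above the separated molecules at ωB97M-V/def2-TZVP//B3LYP-D3(BJ)/def2-SVP in the gas phase of the endo ortho path lies 2.0 kcal/mol below that of the endo meta path. Over the four paths the calculation has a range of 3.4 kcal/mol between the lowest and the highest value of the barrier in electronic energy above the separated molecules at ωB97M-V/def2-TZVP//B3LYP-D3(BJ)/def2-SVP in the gas phase in the series.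

Now the transition states. The charges are IAO charges and the bond orders are of Wiberg's kind, in the IAO basis, at B3LYP-D3(BJ)/def2-SVP. At each of them the reacting atoms form a ring of six atoms, and the non-reacting carbonyl group on C5 is s-trans. The transition state is central in all four paths. How far have the forming bonds come? On average the two forming bonds stand at 48% of their change in bond order at the transition state of the endo ortho path, and on average the two forming bonds stand at 47% of their change in bond order at the transition state of the exo ortho path. For the meta paths, on average the two forming bonds stand at 46% of their change in bond order at the transition state of the endo meta path, and on average the two forming bonds stand at 46% of their change in bond order at the transition state of the exo meta path.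

How evenly do the two forming bonds share that progress? In rising order of the synchronicity at the transition state: the exo meta path, 0.73, and the endo meta path, 0.75, about the same; the exo ortho path, 0.90, and the endo ortho path, 0.93, about the same. On the meta side, at the transition state of the endo meta path, C5-O2 is less advanced than C6-C1, and at the transition state of the exo meta path, C5-O2 is less advanced than C6-C1.

The charges set the two pairings side by side. At the diene termini the optimised structures have -0.06 e on C5 at the transition state of the endo ortho path and 0.03 e on C6. The two termini carry -0.12 e on C6 at the transition state of the endo meta path and 0.09 e on C5. On the aldehyde, C1 carries 0.14 e on C1 at the transition state of the endo ortho path and 0.14 e on C1 at the transition state of the endo meta path. O2 carries -0.45 e on O2 at the transition state of the endo ortho path, beside -0.48 e on O2 at the transition state of the endo meta path.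

Now the products. In rising order of the reaction energy in electronic energy between the separate, relaxed molecules of the two sides at ωB97M-V/def2-TZVP//B3LYP-D3(BJ)/def2-SVP in the gas phase: the endo ortho path, -11.7 kcal/mol, and the exo ortho path, -11.7 kcal/mol, about the same; the endo meta path, -9.7 kcal/mol, and the exo meta path, -9.3 kcal/mol, about the same.

Does the reaction energy go along with the barrier among the four paths?

Among the four paths, in every pair that differs in both, the lower barrier in electronic energy above the separated molecules at ωB97M-V/def2-TZVP//B3LYP-D3(BJ)/def2-SVP in the gas phase goes with the lower reaction energy between the separate, relaxed molecules of the two sides; in one further pair the barrier differs though the reaction energy does not.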